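`CC[C:6](CCC#N)([CH2:4]C)[S@@:8](C)=[O:5]`

The sulfur S8 stands on C6 and carries a methyl group and the oxygen O5. C6 also bears an ethyl group, a cyanoethyl chain and C4, a methylene carbon that holds a methyl group and the hydrogen H4. The step as drawn is `CC[C:6](CCC#N)([CH2:4]C)[S@@:8](C)=[O:5]>>CC/[C:6](CCC#N)=[CH:4]/C.C[S:8][OH:5]`.

The step drawn here, read from left to right, is a sulfoxide syn elimination.

Which bonds must change to get from left to right? H4-C4 breaks, C6-S8 breaks, H4-O5 forms, S8-O5 drops to a single bond, and C4-C6 rises to a double bond. S8 departs with its methyl group and O5, and O5 now carries the former H4. C4 keeps its methyl group, and C6 keeps its ethyl group and its cyanoethyl chain.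

What should such a step cost? The forecaster pictured O5 reaching across to take H4 in one cyclic arrangement of partial bonds. It reasoned that losing the sulfur group from so substituted a carbon would ease the passage. A forming trisubstituted double bond should help as well. The forecaster expected these features to bring the barrier toward the lower end of the usual range.

Which way should the energy of the whole step go? The forecaster reasoned that a carbon-sulfur bond, a carbon-hydrogen bond and a strong sulfur-oxygen bond would all pay a price. It argued that the new carbon-carbon pi bond and the hydroxyl bond would repay that price only in part, so that the step should run uphill.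

How high is the climb? The setting, unless another is named: electronic energy, ωB97M-V/def2-TZVP//B3LYP-D3(BJ)/def2-SVP, the gas phase, with a barrier measured from the reactant at its lowest located minimum. The calculation gives a barrier of 34.6 kcal/mol above the reactant at its lowest located minimum, in electronic energy at ωB97M-V/def2-TZVP//B3LYP-D3(BJ)/def2-SVP in the gas phase. The blind forecast of 27.0 kcal/mol for the barrier in electronic energy above the reactant at its lowest located minimum at ωB97M-V/def2-TZVP//B3LYP-D3(BJ)/def2-SVP in the gas phase turned out 7.6 kcal/mol too low.

From where is that barrier counted? So far the zero has been the reactant at its lowest located minimum. The minimum at the reactant end of the path is a starting point of its own, with a barrier of 33.4 kcal/mol above the minimum at the reactant end of the path, in electronic energy at ωB97M-V/def2-TZVP//B3LYP-D3(BJ)/def2-SVP in the gas phase.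

What do other levels make of the same structures? Keeping the structures of the saddle point and of the minima on both sides as B3LYP-D3(BJ)/def2-SVP gave them, the barrier in electronic energy above the reactant at its lowest located minimum in the gas phase is 21.9 kcal/mol at B3LYP-D3(BJ)/def2-SVP, 24.4 kcal/mol at B3LYP/6-31G(d), 25.3 kcal/mol at B3LYP-D3(BJ)/6-31G(d), 29.7 kcal/mol at M06-2X/6-311+G(d,p) and 34.6 kcal/mol at ωB97M-V/def2-TZVP. Three of these figures can be read as shifts. Set against B3LYP-D3(BJ)/def2-SVP, B3LYP/6-31G(d)//B3LYP-D3(BJ)/def2-SVP raises the barrier, counted from the reactant at its lowest located minimum, by 2.5 kcal/mol; both barriers are in electronic energy in the gas phase. Next, set against B3LYP-D3(BJ)/def2-SVP, B3LYP-D3(BJ)/6-31G(d)//B3LYP-D3(BJ)/def2-SVP raises the barrier, counted from the reactant at its lowest located minimum, by 3.4 kcal/mol; both barriers are in electronic energy in the gas phase. Then, set against B3LYP-D3(BJ)/def2-SVP, M06-2X/6-311+G(d,p)//B3LYP-D3(BJ)/def2-SVP raises the barrier, counted from the reactant at its lowest located minimum, by 7.8 kcal/mol; both barriers are in electronic energy in the gas phase.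

Where does the step lead? The path ends at a 6.5 kcal/mol reaction energy between the minima at the two ends of the path, in electronic energy at ωB97M-V/def2-TZVP//B3LYP-D3(BJ)/def2-SVP in the gas phase. It also carries a -2.5 kcal/mol reaction energy between the minima at the two ends of the path, in electronic energy at B3LYP-D3(BJ)/def2-SVP in the gas phase. The calculation finds a 15.9 kcal/mol reaction energy between the separate, relaxed molecules of the two sides, in electronic energy at ωB97M-V/def2-TZVP//B3LYP-D3(BJ)/def2-SVP in the gas phase. The blind forecast of 5.0 kcal/mol for the reaction energy in electronic energy between the separate, relaxed molecules of the two sides at ωB97M-V/def2-TZVP//B3LYP-D3(BJ)/def2-SVP in the gas phase turned out 10.9 kcal/mol too low.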